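The ring to keep in view in `Fc1cc(F)cc([C@H:7]([CH2:1][CH:6]=[CH2:8])[CH:9]=[CH2:4])c1>>Fc1cc(F)cc(/[CH:7]=[CH:9]\[CH2:4][CH2:8][CH:6]=[CH2:1])c1` is the one the six reacting atoms make at the saddle point, a boat running C1, C6, C8, C4, C9, C7 and closing back on C1. Note to self: read the left side as drawn and work across from there. C7 is the branch point of the reactant. It carries one hydrogen, the difluorophenyl group, a vinyl arm through C9 and C4, and an allyl arm through C1, C6 and C8. Read along the chain from C8 to C4 and there are two double bonds, C8-C6 and C9-C4, with C1 and C7 as the two saturated carbons between them. C8 and C4 are both terminal methylene carbons, the two free ends of that chain. Neither side of the reaction has a formal charge, and one molecule goes to one molecule.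

Now the bookkeeping. C8-C4 forms, joining the two free ends. C1-C7 breaks, cutting the chain at its middle. C6-C1 rises to a double bond and C7-C9 rises to a double bond. C8-C6 drops to a single bond and C9-C4 drops to a single bond. So one bond forms, one breaks, and the chain still has two double bonds. The product is again an open chain, with C1 and C6 as its terminal alkene, C8 and C4 as two methylene carbons inside it, and C7 and C9 as an alkene attached to the difluorophenyl group. C7 is a stereocentre in the reactant and an alkene carbon in the product, with the difluorophenyl group and C4 cis across C7-C9. The difluorophenyl group itself changes none of its bonds. All of this belongs to the same step, with one saddle point between two minima.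

How high is that saddle point?

Each number in a solvent rests on single points at the gas-phase geometries, in electronic energy at B3LYP-D3(BJ)/def2-SVP, and is set against the gas phase; the barrier is counted from the minimum at the reactant end of the path; up to 0.5 kcal/mol counts as about the same. The calculation arrives at a barrier of 37.3 kcal/mol in the gas phase. With the conductor-like model, acetonitrile raises the barrier by 0.1 kcal/mol; toluene raises it by 0.1 kcal/mol: both count as about the same as in the gas phase. With SMD, acetonitrile lowers the barrier by 0.1 kcal/mol; toluene lowers it by 0.1 kcal/mol: both count as about the same as in the gas phase. The conductor-like model and SMD lie within 0.5 kcal/mol of each other in the barrier, for each solvent. By charge is meant the IAO charge. The labelled atoms are the six chain carbons C1, C4, C6, C7, C8 and C9, and at them C8-C4 forms, C1-C7 breaks, C6-C1 and C7-C9 rise to double bonds, and C8-C6 and C9-C4 drop to single bonds. The labelled atoms bear about as much charge, whatever its sign, at the transition state as at the reactant end of the path. Take 100 steps computed alike whose labelled atoms bear about as much charge, signs aside, at the transition state: acetonitrile in the conductor-like model lowers the barrier in 54 of them, leaves it about the same in 33 and raises it in 13; this step is among the 33 with about the same barrier; in SMD acetonitrile leaves this step's barrier about the same. B3LYP-D3(BJ)/def2-SVP puts this step's gas-phase barrier too low: on the same geometries ωB97M-V/def2-TZVP gives 46.7 kcal/mol.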